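`C/[CH:7]=[CH:8]\[C:9](O)=[C:1](N)N`

Student: Which bonds among C1, C7, C8 and C9 have to be made and broken in `C/[CH:7]=[CH:8]\[C:9](O)=[C:1](N)N>>C[CH:7]1[C:1](N)(N)[C:9](O)=[CH:8]1`?

Tutor: Sorted by what happens to the bonds, this step stands with steps that start from one molecule, from a public data set, recomputed at one level, in which likewise a carbon-carbon bond forms, a carbon-carbon single bond becomes a double bond and two carbon-carbon double bonds become single bonds. Of a structure only the changing bonds, and which of them have an atom in common, decide on membership; 10 non-hydrogen atoms is the largest member's size.

Let us go through your molecule patiently. The reactant is an open-chain diene: C7-C8 is one double bond, C9-C1 is the other, and C8-C9 is the single bond that links them. C7 carries a methyl group and a hydrogen, and C8 carries a hydrogen; the methyl group and C9 stand cis across the C7-C8 double bond. C9 carries a hydroxyl group, and C1, at the far end of the chain, carries two amino groups.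

Of the four bonds in question, one is new and three change their order; none breaks completely. The new bond joins the two ends of the chain: C1-C7 forms. C9-C1 drops to a single bond. C8-C7 drops to a single bond as well. C9-C8 rises to a double bond. At the saddle point the reacting atoms form a ring of four atoms.

The product is a cyclobutene, a ring of four carbons with its one double bond between C8 and C9. C1 now bears four single bonds, two of them to amino groups, and C7 bears the methyl group, a hydrogen and two ring carbons.

One level throughout, B3LYP-D3(BJ)/def2-SVP, gas phase, geometries and harmonic frequencies included; in this class one molecule passes through the saddle point; each barrier is taken from the minimum at the reactant end of the path. The energy that vibrations keep at absolute zero, the zero-point energy, differs between starting point and saddle point: that difference is added to the electronic barrier. The electronic barrier of this step, 44.3 kcal/mol, becomes 43.0 kcal/mol with zero-point energy: the correction amounts to -1.3 kcal/mol. In the 344 steps counted for this class the median correction is -1.3 kcal/mol, four in five from -1.8 kcal/mol to -0.8 kcal/mol; this step's correction lies inside that range. An estimate for a further step of the class: its electronic barrier with 1.3 kcal/mol taken off, give or take 0.5 kcal/mol; at least four counted steps in five bear that out. For this step the median correction gives 43.0 kcal/mol, the computed barrier 43.0 kcal/mol: a gap of 0.0 kcal/mol, inside the margin.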